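In `O=c1o[cH:4][cH:1][cH:5][cH:8]1.C[C:3](C)=[CH:9]Cl>>C[C:3]1(C)[C@@H:4]2OC(=O)[C@@H:8]([CH:5]=[CH:1]2)[C@H:9]1Cl`, the ring oxygen sits on C4 and the lactone carbonyl carbon sits on C8, while C3 carries two methyl groups and C9 carries a chlorine and a hydrogen. The step drawn here, read from left to right, is a Diels-Alder reaction of a 2-pyrone with an alkene. The left side holds the pyrone `O=c1[cH:8][cH:5][cH:1][cH:4]o1`, a six-membered lactone ring of five carbons and one oxygen, and the chlorinated alkene `C[C:3](C)=[CH:9]Cl`, whose double bond joins C3 to C9. C4, C1, C5 and C8 each bear one hydrogen in the pyrone. The right side holds one molecule, the bridged bicyclic lactone `C[C:3]1(C)[C@H:9](Cl)[C@@H:8]2[CH:5]=[CH:1][C@H:4]1OC2=O`. Two bonds form: C8-C9 joins the carbon next to the carbonyl group to the chlorine-bearing alkene carbon, and C4-C3 joins the carbon next to the ring oxygen to the alkene carbon with the two methyl groups. No bond breaks as drawn. C9-C3, C8-C5 and C1-C4 each drop to a single bond, while C5-C1 rises to a double bond. A new six-membered carbon ring closes, bridged by the lactone oxygen and the carbonyl carbon. C4, C8 and C9 are stereocentres in the product, each with one hydrogen. The geometries come from B3LYP-D3(BJ)/def2-SVP and stay the same at both levels; the comparison is of electronic energies in the gas phase; each reaction energy is taken between the separate, relaxed molecules of the two sides. This step's reaction energy is -10.6 kcal/mol at B3LYP/def2-SVP and -22.1 kcal/mol at B3LYP-D3(BJ)/def2-SVP, a shift of -11.5 kcal/mol. In this class, with 317 steps counted, the shift has its median at -10.4 kcal/mol; -12.2 kcal/mol to -8.8 kcal/mol holds eight of ten; this step is among those counted and lies inside that span. Given a further step of the class, the class's rule gives that step's reaction energy at B3LYP-D3(BJ)/def2-SVP as the one at B3LYP/def2-SVP less 10.4 kcal/mol, give or take 1.8 kcal/mol, that span's farthest reach from its median; the margin tells how well the one level can stand in for the other in this class, not how accurate either is. Worked on this step, -10.6 kcal/mol less 10.4 kcal/mol makes -21.0 kcal/mol; the value computed at B3LYP-D3(BJ)/def2-SVP is -22.1 kcal/mol, 1.1 kcal/mol away, inside the margin.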